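`N=[C:7]=[CH:1][CH:5]=[CH2:2]`

One bond has to be made and none has to be broken outright. C2-C7 forms, joining the terminal methylene carbon C2 to the central carbon C7, which also carries the nitrogen. In the open-chain reactant `N=[C:7]=[CH:1][CH:5]=[CH2:2]`, C7 is doubly bonded to C1 and doubly bonded to nitrogen. C1 is singly bonded to C5, and C5 is doubly bonded to C2. In the product `[H]/N=[C:7]1\[CH:1]=[CH:5][CH2:2]1` this pattern has moved along the chain. C1-C7 drops to a single bond. C1-C5 rises to a double bond. C5-C2 drops to a single bond. The double bond from C7 to nitrogen stays, and it now stands outside a four-membered carbon ring. At the saddle point the reacting atoms C7, C1, C5 and C2 form a ring of four atoms.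

The saddle point and the minima on both sides of it were optimised at B3LYP-D3(BJ)/def2-SVP in the gas phase, and every other level enters as a single point on those structures. Two questions are open. How high is the barrier of this ring closure? How far does the number differ from one level to another? On the convention for what comes next, barriers are counted from the minimum at the reactant end of the path; unless something else is named they are given in electronic energy, in the gas phase, at B3LYP-D3(BJ)/def2-SVP.

The dispersion term is taken up at the start: at B3LYP-D3(BJ)/def2-SVP, in electronic energy, the D3(BJ) dispersion term moves the barrier, counted from the minimum at the reactant end of the path, by 0.4 kcal/mol, which counts as about the same. Next comes the change of both functional and basis set, where, set against B3LYP-D3(BJ)/def2-SVP, M06-2X/def2-TZVP//B3LYP-D3(BJ)/def2-SVP raises the barrier, counted from the minimum at the reactant end of the path, by 1.1 kcal/mol, both in electronic energy in the gas phase. For the remaining level, set against B3LYP-D3(BJ)/def2-SVP, ωB97M-V/def2-TZVP//B3LYP-D3(BJ)/def2-SVP moves the barrier, counted from the minimum at the reactant end of the path, by 0.1 kcal/mol, which counts as about the same, both in electronic energy in the gas phase.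

With the shifts in hand the absolute values can be set out for this one saddle point: the barrier in electronic energy above the minimum at the reactant end of the path in the gas phase, always with the saddle point and the minima on both sides as optimised at B3LYP-D3(BJ)/def2-SVP, comes to 36.3 kcal/mol at B3LYP-D3(BJ)/def2-SVP, 36.8 kcal/mol at B3LYP/def2-SVP, 37.4 kcal/mol at M06-2X/def2-TZVP and 36.2 kcal/mol at ωB97M-V/def2-TZVP.

What remains is the energy balance between the open chain and the ring. At the geometry's own level the calculation gives a reaction energy of 2.3 kcal/mol in electronic energy between the minima at the two ends of the path at B3LYP-D3(BJ)/def2-SVP in the gas phase. With the dispersion term left out, the closure has a reaction energy of 2.5 kcal/mol in electronic energy between the minima at the two ends of the path at B3LYP/def2-SVP//B3LYP-D3(BJ)/def2-SVP in the gas phase. The next single point yields a reaction energy of 1.5 kcal/mol in electronic energy between the minima at the two ends of the path at M06-2X/def2-TZVP//B3LYP-D3(BJ)/def2-SVP in the gas phase. The final single point returns a reaction energy of -0.6 kcal/mol in electronic energy between the minima at the two ends of the path at ωB97M-V/def2-TZVP//B3LYP-D3(BJ)/def2-SVP in the gas phase.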